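`O=C/[C:8](=[CH:1]\CCC[CH:7]=[CH2:6])[CH:4]=[CH2:3]`

As drawn, the aldehyde group sits on C8, an inner carbon of the diene that runs C3, C4, C8, C1, and a chain of three methylene groups on C1 ends at C7, which carries the terminal methylene C6 through a double bond: `O=C/[C:8](=[CH:1]\CCC[CH:7]=[CH2:6])[CH:4]=[CH2:3]>>O=C[C:8]1=[CH:4][CH2:3][CH2:6][C@@H:7]2CCC[C@H:1]21`. As drawn, from left to right, this step is an intramolecular Diels-Alder reaction. Two bonds form, C1-C7 and C3-C6. C8-C4 rises to a double bond, while C1-C8, C4-C3 and C7-C6 each drop to a single bond. The product as drawn holds a five-membered ring fused to a six-membered ring, and the aldehyde group stays on the double bond of the six-membered ring. The path in question is the trans one.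

From these structures one would expect a demanding climb, with a plain terminal alkene as the partner. The forecaster reasoned that the aldehyde should help only mildly, since C8 forms no new bond. It thought the tether would help by holding the partners near each other, but that a trans fusion on the five-membered ring would cost energy. The forecaster judged that the barrier would stand somewhat above that of a relaxed intermolecular case. It argued that the short tether would bring C1 and C7 together and that the carbonyl could stabilise charge developing there. The forecaster expected C3-C6 to lag, since it joins two terminal methylene carbons far apart in space. It concluded that a strongly exothermic, concerted reaction should have an early transition state with both distances long, and that the path should run in a single stage.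

Now the path itself. Unless something else is named, barriers are counted from the minimum at the reactant end of the path and given in electronic energy, in the gas phase, at B3LYP-D3(BJ)/def2-SVP. The bond orders are of Wiberg's kind, in the IAO basis. Watch C1, C7, C3 and C6 in the calculation: at 3% of the stretch of the path in which the bonds change, the electronic energy at B3LYP-D3(BJ)/def2-SVP in the gas phase is 8.7 kcal/mol above the minimum at the reactant end of the path, with C1-C7 at 2.60 Å (bond order 0.07), C3-C6 at 2.78 Å (0.06).

Where does the transition state lie? The transition state lies at 45% of the stretch of the path in which the bonds change. For the height of that saddle point, the calculation gives a barrier of 22.3 kcal/mol at ωB97M-V/def2-TZVP//B3LYP-D3(BJ)/def2-SVP in the gas phase, in electronic energy, above the minimum at the reactant end of the path, beside a barrier of 18.0 kcal/mol at B3LYP-D3(BJ)/def2-SVP in the gas phase, in electronic energy, above the minimum at the reactant end of the path. The blind forecast of 28.0 kcal/mol for the barrier in electronic energy above the minimum at the reactant end of the path at B3LYP-D3(BJ)/def2-SVP in the gas phase came out 10.0 kcal/mol too high. Now the place of the saddle point by bond order: the blind forecast that the transition state would be early holds: the two forming bonds have made 36% of their change in bond order at the transition state, on average: by that measure (under 40% early, over 60% late) it is early; where it lies on the way, in per cent of the stretch, is another measure.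

Do C1-C7 and C3-C6 change together or one after the other? C1-C7 reaches half of its change at 53% of the stretch of the path in which the bonds change, and C3-C6 reaches half of its change at 55% of that stretch. On the sequence, the blind forecast that C1-C7 would change before C3-C6 along the path stays open: the calculation does not settle it. The forecast that the path would run in one stage holds: the path has a single stage.

Back to C1-C7 and C3-C6 once more, as computed: at 73% of the stretch of the path in which the bonds change, the electronic energy at B3LYP-D3(BJ)/def2-SVP in the gas phase is 2.7 kcal/mol above the minimum at the reactant end of the path, with C1-C7 at 1.87 Å (bond order 0.77), C3-C6 at 2.00 Å (0.78). The point at 73% of that stretch is not the path's end: its energy stands 41.7 kcal/mol above the minimum at the product end of the path. The step has a -39.0 kcal/mol reaction energy at B3LYP-D3(BJ)/def2-SVP in the gas phase, in electronic energy, between the minima at the two ends of the path.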